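What does swapping the group on the aldehyde do to the barrier of this ring closure, and what can we see of it at the transition state?

Start from the drawing of the 4-nitrophenyl member: `Br[C:2]([CH:9]=[CH2:1])=[CH2:7].O=[N+]([O-])c1ccc(C[CH:5]=[O:4])cc1>>O=[N+]([O-])c1ccc(C[C@@H:5]2[CH2:1][CH:9]=[C:2](Br)[CH2:7][O:4]2)cc1`. The diene `[CH2:1]=[CH:9][C:2](=[CH2:7])Br` carries its bromine on C2, with C7 as the methylene end of one double bond and C1 as the methylene end of the other. C9 sits between C2 and C1. The aldehyde `[O:4]=[CH:5]Cc1ccc([N+](=O)[O-])cc1` has its carbonyl carbon C5 and its oxygen O4. C5 bears a single methylene, and that methylene bears a phenyl ring with a nitro group in the para position. In the benzyl member the aldehyde is `[O:4]=[CH:5]CCc1ccccc1`: C5 again bears a methylene, and a second methylene then stands between it and a plain phenyl ring. The diene is the same in both. The difference begins beyond the atom next to C5, off the reacting atoms.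

Two bonds form, C1-C5 and C7-O4, and a ring of six atoms closes, giving `O=[N+]([O-])c1ccc(C[C@@H:5]2[CH2:1][CH:9]=[C:2](Br)[CH2:7][O:4]2)cc1`. C5-O4, C1-C9 and C2-C7 each drop to a single bond, and C9-C2 rises to a double bond.

What should the swap do? The forecaster reasoned that the aldehyde would be the electron-poor partner. It expected anything draining electron density from C5 to speed the reaction. It expected the nitro-bearing ring of the 4-nitrophenyl member to pull on C5 from one bond closer and make that carbon more electrophilic. The forecaster judged the chain of the benzyl member to act as a simple alkyl group. It reasoned that a methylene on C5 in both members would leave that pull unopposed. The forecaster expected the 4-nitrophenyl member to have the lower barrier, and it guessed the size of the gap as well.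

Here the level is ωB97M-V/def2-TZVP//B3LYP-D3(BJ)/def2-SVP in the gas phase, energies are told in electronic energy and a barrier is measured from the separated molecules, save where something else is named. On the direction of the effect, the blind forecast that the 4-nitrophenyl member would have the lower barrier holds: the barrier in electronic energy above the separated molecules at ωB97M-V/def2-TZVP//B3LYP-D3(BJ)/def2-SVP in the gas phase for the 4-nitrophenyl member, 25.5 kcal/mol, is lower than that for the benzyl member, 27.5 kcal/mol. The blind forecast of 1.5 kcal/mol for the gap by which the 4-nitrophenyl member would lie below the other, both barriers taken in electronic energy above the separated molecules at ωB97M-V/def2-TZVP//B3LYP-D3(BJ)/def2-SVP in the gas phase, came out 0.5 kcal/mol too small, which counts as a hit. Stated from one member to the other, the barrier in electronic energy above the separated molecules at ωB97M-V/def2-TZVP//B3LYP-D3(BJ)/def2-SVP in the gas phase of the 4-nitrophenyl member lies 2.0 kcal/mol below that of the benzyl member.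

Now take the two transition states, one bond at a time. The change stands beyond the methylene on C5. The bond to ask about next is C1-C5, at that carbon, and then C7-O4, at the oxygen bound to C5. For how far these bonds have come and where the charge sits, charges are IAO charges and bond orders are Wiberg bond orders in the IAO basis, at B3LYP-D3(BJ)/def2-SVP. The two members are about the same in the share of its change in bond order that C1-C5 has made, the share of its change in bond order that C7-O4 has made, the charge on C1, the charge on C7, the charge on C5 and the charge on O4, all at the transition state. Along the path, the transition state is central in both members.

Where the step ends is the remaining question, and here the reaction energy in electronic energy between the separate, relaxed molecules of the two sides at ωB97M-V/def2-TZVP//B3LYP-D3(BJ)/def2-SVP in the gas phase for the benzyl member, -29.7 kcal/mol, and that for the 4-nitrophenyl member, -30.1 kcal/mol, are about the same. For a second look at the two barriers, the barrier in electronic energy above the separated molecules at B3LYP-D3(BJ)/def2-SVP in the gas phase for the 4-nitrophenyl member, 19.4 kcal/mol, is lower than that for the benzyl member, 21.8 kcal/mol.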